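The case under discussion is this structure: `c1ccc(cc1)-n1[cH:12][c:3]([c:1](-[c:2]2[cH:9]ccc[c:6]2[Cl:4])[n:5]1)/[CH:10]=[C:8]1\SC(Nc2c(cc(cc2)OC)OC)=NC1=O`

From the dimethoxyphenyl ring at one end, an amino link leads to a five-membered ring containing sulfur, and C8 of that ring is double-bonded to C10. C10 is bonded to C3 of a second five-membered ring, which holds two adjacent nitrogens, N5 and a neighbour bearing a phenyl group. C1 stands between C3 and N5 in that ring, and the bond C1-C2 joins it to the chlorinated phenyl ring; this bond is the moving part. The motion is the passage of two joined aromatic rings through a common plane. Of the four atoms beside the axis, C6 bears a chlorine, C9 bears a hydrogen, C3 bears an alkene or imine carbon and N5 is bare. Geometries and energies were computed with OrbMol v2, which is a neural network potential. Going through the plane brings C3 past C9 and N5 past C6.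

The forecaster, with only the drawing and the motion in hand, began with the starting form. C1 was flanked by the alkene-bearing C3, and C6 on the other ring carried chlorine, which argued for a strong twist between the rings. The outward splay of the five-membered ring relieved some of that crowding, while some conjugation and contact between the phenyl face and the alkene held the angle short of a right angle. This passage was judged the easier of the two flat arrangements, with the chlorine meeting only N5, which had a lone pair and no hydrogen. The main cost was placed on the other edge, where H9 pressed against C10 and H10, with relief available from a turn of the alkene, a bending of the rings and a lean of the chlorine away from N5. The forecaster counted the conjugation regained in the flat form as a small offset and settled on a moderate barrier, of the kind a singly chlorinated biaryl pays in passing its hydrogen side, adjusted up for the lone-pair contact and down for the wider ring geometry.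

The potential was fitted to ωB97M-V with def2-TZVPD. The twist about C1-C2 reads 9° at the top, against about 60° at the outset and about 55° at the finish. For the twist at the start the guess, 60°, equals what was computed. The torsion C3-C1-C2-C6 measures -170° at the top. On the edge where C3 faces C9, the closest contact at the top is H10···H9 at 1.97 Å. Where N5 passes C6, the nearest approach is N5···Cl4 at 2.88 Å. A turn about C10-C3 comes with the motion. C1-C2 stays at 1.48 Å throughout. The angle N5-C1-C2 goes from 120° at the outset to 121° at the top and to 122° at the finish.

Energies come next. Gas-phase electronic energy is meant, counted from the starting minimum, where nothing else is named. The path crosses a saddle point 6.7 kcal/mol above the start in electronic energy and amounts to a free energy barrier of 7.6 kcal/mol at 298 K (low modes after Grimme). The path was followed from a single starting conformer. The guess for the barrier in electronic energy, 7.0 kcal/mol, proved 0.3 kcal/mol too high. The end lies at 0.6 kcal/mol in electronic energy against the start, which counts as level. In free energy at 298 K the end lies at 0.4 kcal/mol against the start. The passage with C3 facing C6 was not computed.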